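`C=[C:9]([O:2]C)/[CH:3]=[CH:7]\C`

The ring of four reacting atoms at the saddle point is made up of O2, C9, C3 and C7 in `C=[C:9]([O:2]C)/[CH:3]=[CH:7]\C>>C=[C:9]=[CH:3][CH:7](C)[O:2]C`. In this step a carbon-oxygen bond forms, a carbon-oxygen bond breaks, a carbon-carbon single bond becomes a double bond and a carbon-carbon double bond becomes a single bond; the steps of its class, steps that start from one molecule, taken from two public data sets and computed anew, all share this pattern of bonds between the same elements. The class takes in which changing bonds share an atom and leaves out all else in a structure; in size the members go up to 10 non-hydrogen atoms. The reactant is an open-chain diene of five carbons with a methoxy group on an inner carbon. Its terminal methylene carbon is doubly bonded to C9, and C9 also carries the methoxy oxygen O2 and a single bond to C3. C3 bears one hydrogen and is doubly bonded to C7. C7 bears one hydrogen and the methyl group that ends the chain. The C3-C7 double bond is drawn cis, with C9 and that methyl group on the same side. O2 carries a methyl group of its own. The three carbons C9, C3 and C7 stand in an unbroken row, with O2 attached at the C9 end. Reactant and product are isomers: no atom enters or leaves. The C9-O2 bond breaks and the C7-O2 bond forms in the same step. C3-C7 drops to a single bond, and C9-C3 rises to a double bond. The product is an allene: C9 now bears two double bonds, one to the methylene carbon and one to C3, and no oxygen, while C7 is a saturated carbon bearing O2. In this class one molecule passes through the saddle point; its barriers here are measured from the minimum at the reactant end of the path, at B3LYP-D3(BJ)/def2-SVP, on that level's own geometries and harmonic frequencies, the gas ideal at 1 atm, 298.15 K. Zero-point energy, thermal enthalpy and entropy all change on the way up; the first two changes, and minus the temperature times the third, make the electronic barrier a free energy of activation. For this step the calculation gives 77.3 kcal/mol in electronic energy and 74.4 kcal/mol in free energy: its correction is -2.9 kcal/mol. The class is counted over 284 steps: their median correction is -2.2 kcal/mol, and four in five of them fall between -3.3 kcal/mol and -0.7 kcal/mol; the step told here lies inside that range. A margin of 1.5 kcal/mol around the electronic barrier less 2.2 kcal/mol took in at least four in five of these steps: keep it for a further step. Checked on this step itself: 75.1 kcal/mol from the rule, 74.4 kcal/mol from the calculation, a distance of 0.7 kcal/mol, inside the margin.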